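`C[C@H:3](c1ccco1)[C:9](=O)[CH:6]=[N+:1]=[N-:2]>>C[C@H:3](c1ccco1)[CH:6]=[C:9]=O.[N:1]#[N:2]`

`C[C@@H:3](C1OCCO1)[C:9](=O)[CH:6]=[N+:1]=[N-:2]>>C[C@@H:3](C1OCCO1)[CH:6]=[C:9]=O.[N:1]#[N:2]`

Taken from left to right as drawn, the one reaction is a Wolff rearrangement and so is the other.

In the 2-furyl member and the 1,3-dioxolan-2-yl member alike, the atoms whose bonds change are C3, C9, C6, N1 and N2. The left-hand side of each reaction is one molecule, a diazo ketone: C9 is the carbonyl carbon, joined to C3 and to C6, and C6 carries the diazo unit of N1 and N2, with N2 at its end. The right-hand side is two molecules, a ketene and dinitrogen. New there is the bond C3-C6. C9-C6 rises to a double bond, and N1-N2, double on the left-hand side, is triple on the right-hand side. Gone are C3-C9 and C6-N1. The one group that is changed stands on C3 on both sides of the reaction: a 2-furyl group in the 2-furyl member, a 1,3-dioxolan-2-yl group in the 1,3-dioxolan-2-yl member. The 2-furyl group is an unsaturated five-membered ring with one oxygen, attached through the carbon next to that oxygen. The 1,3-dioxolan-2-yl group is a saturated five-membered ring with two oxygens, attached through the carbon between them. Each group thus sits on an atom whose bonds change.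

Reaction energies are ranked with their signs, the more negative being the lower, and not ranked at 1.0 kcal/mol or less apart; only the medium changes; the reaction energies stay electronic and at B3LYP-D3(BJ)/def2-SVP; the four numbers rest on the structures optimised in the gas phase; for both members the reaction energy is taken between the separate, relaxed molecules of the two sides, right-hand side less left-hand side.

In the gas phase, -20.6 kcal/mol is computed as the reaction energy of the 2-furyl member, -23.1 kcal/mol as that of the 1,3-dioxolan-2-yl member: a difference of 2.5 kcal/mol, and the 1,3-dioxolan-2-yl member lies lower.

In a conductor-like polarizable continuum model of toluene the 2-furyl member shows a reaction energy of -19.5 kcal/mol, the 1,3-dioxolan-2-yl member one of -21.7 kcal/mol; the two differ by 2.2 kcal/mol, with the 1,3-dioxolan-2-yl member the lower.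

The difference, the 1,3-dioxolan-2-yl member's reaction energy less the 2-furyl member's, is what a formal exchange would cost or give: the 1,3-dioxolan-2-yl member's reaction forwards together with the 2-furyl member's backwards.

From the gas phase to the conductor-like model of toluene, +1.1 kcal/mol is the shift of the 2-furyl member's reaction energy and +1.4 kcal/mol that of the 1,3-dioxolan-2-yl member's; the difference was -2.5 kcal/mol and becomes -2.2 kcal/mol: a change of 0.3 kcal/mol.

In this class, where 135 pairs of 108 reactions are counted, the median shift of a reaction energy is 1.4 kcal/mol in size, the median change of a difference 0.3 kcal/mol; eight in ten differences change by 0.6 kcal/mol or less; ranking is possible in the gas phase for 63 pairs: in the conductor-like model of toluene the ranking comes out the same in 58, opposite in none, too close to call in 5; this pair is part of that count.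

Looking ahead to the next pair of this class, take the difference in the conductor-like model of toluene to be its value in the gas phase: within 0.6 kcal/mol of that value eight times out of ten; the lower member stays the lower in 58 of 63 pairs that can be ranked; the 0.3 kcal/mol of a difference compares with 1.4 kcal/mol for a reaction energy on its own: at least double; the 0.6 kcal/mol reflects how the differences scatter, not how accurate the continuum model is.

Held against that rule, this pair's difference changes by 0.3 kcal/mol, within the rule's 0.6 kcal/mol; in the gas phase as in the conductor-like model of toluene, the lower reaction energy belongs to the 1,3-dioxolan-2-yl member.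

How often such an estimate holds was counted on some computed cases of the class; for further cases it may hold less often.

With the geometries unchanged, a better level, ωB97M-V/def2-TZVP, gives gas-phase reaction energies of -32.7 kcal/mol for the 2-furyl member and -35.0 kcal/mol for the 1,3-dioxolan-2-yl member.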